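`CC(C)(C(=O)O)[CH2:3][CH:4]=O`

Which bonds have to be made and broken among H3, H4, C3 and C4 can be read from the reaction as drawn: `CC(C)(C(=O)O)[CH2:3][CH:4]=O>>CC(C)(C(=O)O)[CH:3]=[C:4]=O.[H][H]`. Its class: steps of two public data sets, computed anew, in which bonds between the same elements form, break and change their order in the same pattern. The reactant is a single molecule with two carbonyl groups, a carboxylic acid at one end of its chain and an aldehyde at the other. Two carbons stand between the carbonyl carbons of these groups: a quaternary carbon, which bears two methyl groups and the carboxylic acid, and the methylene carbon C3. C3 is bonded to that quaternary carbon, to the aldehyde carbon C4 and to two hydrogens, of which H3 is the one that reacts. C4 bears the carbonyl oxygen, C3 and the aldehyde hydrogen H4. H3 and H4 thus stand on neighbouring carbons, and the step has one reactant and two products. The bond C3-H3 breaks, the bond C4-H4 breaks, and H3-H4 forms in the same step, so the two hydrogens leave as a molecule of dihydrogen. At the saddle point the reacting atoms C3, C4, H4 and H3 form a ring of four atoms. C3-C4 rises to a double bond, and the organic product is a ketene: C3 now bears one hydrogen and the quaternary carbon, and C4 bears the doubly bonded oxygen and no hydrogen. The quaternary carbon, its two methyl groups and the carboxylic acid stay as drawn in the reactant. Gas phase, electronic energies, barriers from the minimum at the reactant end of the path; the geometries come from B3LYP-D3(BJ)/def2-SVP. -0.8 kcal/mol: by so much this step's barrier moves from M06-2X/def2-TZVP, 82.0 kcal/mol, to ωB97M-V/def2-TZVP, 81.2 kcal/mol. Of its class 89 steps are computed alike: for them that move has a median of -0.5 kcal/mol, and eight of ten lie between -2.1 kcal/mol and +0.2 kcal/mol: this step lies inside that span. A small median move, -0.5 kcal/mol: what counts on a next step of this class computed alike is the allowance, 1.6 kcal/mol around the barrier at M06-2X/def2-TZVP with the median added: it held in eight of ten or more of these steps. For this step too the sum came within the allowance: 81.5 kcal/mol, 0.3 kcal/mol from its barrier at ωB97M-V/def2-TZVP; taken as it is, the barrier at M06-2X/def2-TZVP misses that at ωB97M-V/def2-TZVP by 0.8 kcal/mol; this step is itself among the 89 steps counted.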